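The bonds at stake can be read from `CC(=O)/[CH:4]=[CH:8]/[CH2:2][SiH3:9]>>CC(=O)[C@H:4]([CH:8]=[CH2:2])[SiH3:9]`: Si9-C4 forms and Si9-C2 breaks. As drawn, from left to right, this step is a 1,3-silyl shift of an allylsilane. In the reactant Si9 is bonded to C2, the methylene end of the chain; in the product it is bonded to C4, the carbon that bears the acetyl group. The three carbons C2, C8 and C4 also have to rearrange their double bond: C2-C8 rises to a double bond and C8-C4 drops to a single bond.

What has to be known before any barrier is quoted? A sceptic asks first where the structures came from. The saddle point, with the acetyl carbonyl group s-cis to the reacting C8-C4 double bond, and the minima on both sides were optimised at B3LYP-D3(BJ)/def2-SVP, and every other level named here is a single point on those structures. The level is B3LYP-D3(BJ)/def2-SVP in the gas phase and the energies are given in electronic energy, unless something else is named; a barrier is counted from the reactant at its lowest located minimum.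

How high is the saddle point above the reactant? And how much of the answer belongs to the level at which the question is put? The calculation gives a barrier of 43.0 kcal/mol in electronic energy above the reactant at its lowest located minimum at B3LYP-D3(BJ)/def2-SVP in the gas phase. Next comes a barrier of 44.8 kcal/mol in electronic energy above the reactant at its lowest located minimum at B3LYP/def2-SVP//B3LYP-D3(BJ)/def2-SVP in the gas phase. A second functional with the same basis set gives a barrier of 40.7 kcal/mol in electronic energy above the reactant at its lowest located minimum at PBE0-D3(BJ)/def2-SVP//B3LYP-D3(BJ)/def2-SVP in the gas phase. Keeping that functional and changing the basis set yields a barrier of 38.8 kcal/mol in electronic energy above the reactant at its lowest located minimum at PBE0-D3(BJ)/def2-TZVP//B3LYP-D3(BJ)/def2-SVP in the gas phase.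

What separates the two ends of the step? The level of the geometry has a 4.2 kcal/mol reaction energy in electronic energy between the separate, relaxed molecules of the two sides at B3LYP-D3(BJ)/def2-SVP in the gas phase. In the same order of levels, next stands a 6.0 kcal/mol reaction energy in electronic energy between the separate, relaxed molecules of the two sides at B3LYP/def2-SVP//B3LYP-D3(BJ)/def2-SVP in the gas phase. Then comes a 4.2 kcal/mol reaction energy in electronic energy between the separate, relaxed molecules of the two sides at PBE0-D3(BJ)/def2-SVP//B3LYP-D3(BJ)/def2-SVP in the gas phase. The remaining level gives a 3.7 kcal/mol reaction energy in electronic energy between the separate, relaxed molecules of the two sides at PBE0-D3(BJ)/def2-TZVP//B3LYP-D3(BJ)/def2-SVP in the gas phase.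

One thing is still open: what is the size and the direction of each shift in the barrier, measured against the level of the geometry? Going from B3LYP-D3(BJ)/def2-SVP to B3LYP/def2-SVP//B3LYP-D3(BJ)/def2-SVP, in electronic energy in the gas phase, raises the barrier, counted from the reactant at its lowest located minimum, by 1.8 kcal/mol. With the second functional, going from B3LYP-D3(BJ)/def2-SVP to PBE0-D3(BJ)/def2-SVP//B3LYP-D3(BJ)/def2-SVP, in electronic energy in the gas phase, lowers the barrier, counted from the reactant at its lowest located minimum, by 2.3 kcal/mol. With the change of basis set as well, going from B3LYP-D3(BJ)/def2-SVP to PBE0-D3(BJ)/def2-TZVP//B3LYP-D3(BJ)/def2-SVP, in electronic energy in the gas phase, lowers the barrier, counted from the reactant at its lowest located minimum, by 4.2 kcal/mol.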